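`C[Si](C)(C)[C-:2]([CH:6]=[CH2:1])[N+:8](C)=[CH2:7]>>C[Si](C)(C)[C:2]1=[CH:6][CH2:1][CH2:7][N:8]1C`

`C[N+:8]([C-:2](c1ccncc1)[CH:6]=[CH2:1])=[CH2:7]>>C[N:8]1[C:2](c2ccncc2)=[CH:6][CH2:1][CH2:7]1`

As drawn, from left to right, either reaction is a 1,5-electrocyclisation of a C-vinyl azomethine ylide.

The trimethylsilyl member and the 4-pyridyl member share one reacting skeleton. In each reactant the carbon C2, drawn with a formal negative charge, is bonded to C6 and to N8, which is drawn with a formal positive charge. N8 carries a methyl group and a double bond to the methylene end C7; C6 carries a double bond to the methylene end C1. The open chain runs C7, N8, C2, C6, C1. C7-C1 forms and closes this chain, and no bond breaks. C2-C6 rises to a double bond, N8-C7 drops to a single bond, and C6-C1 drops to a single bond. The one group that is changed stands on C2: in the trimethylsilyl member it is a silicon atom bearing three methyl groups, in the 4-pyridyl member a pyridine ring attached through the ring carbon para to its nitrogen. C2 is no end of the new bond; one atom separates it from each end, C6 from C1 and N8 from C7. Each product is a neutral five-membered ring of four carbon atoms and one nitrogen atom, with one double bond in the ring and a methyl group on the nitrogen. The changed group stands on a carbon of that double bond, next to the nitrogen.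

The energies in both media rest on the geometries optimised in the gas phase; the kind of energy and the level stay the same throughout: electronic energy, at B3LYP-D3(BJ)/def2-SVP; gaps of 1.0 kcal/mol or less are left uncalled; a barrier means, for both members, the height above the reactant at its lowest located minimum.

In the gas phase the calculation gives 9.2 kcal/mol for the trimethylsilyl member and 10.8 kcal/mol for the 4-pyridyl member; between the two lies a gap of 1.6 kcal/mol, the trimethylsilyl member being the lower.

For the trimethylsilyl member the barrier in a conductor-like polarizable continuum model of toluene is 9.6 kcal/mol, for the 4-pyridyl member it is 11.0 kcal/mol; the gap is 1.4 kcal/mol, and the lower barrier is the trimethylsilyl member's.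

The change from the gas phase to the conductor-like model of toluene moves the trimethylsilyl member's barrier by +0.4 kcal/mol and the 4-pyridyl member's by +0.2 kcal/mol; taken as the 4-pyridyl member's barrier less the trimethylsilyl member's, the gap is +1.6 kcal/mol in the gas phase and +1.4 kcal/mol in the conductor-like model of toluene, a move of 0.2 kcal/mol.

For the 141 pairs counted in this class, which 99 reactions make up, a barrier's move has a median size of 0.2 kcal/mol, a gap's move one of 0.2 kcal/mol, and eight of ten gaps move by no more than 0.5 kcal/mol; where the gap is called in the gas phase, in 72 pairs, the order holds in the conductor-like model of toluene in 62, turns in none and is too close to call in 10; this pair is one of those counted.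

With a further pair of the class in view, what the gap is in the gas phase serves as the estimate in the conductor-like model of toluene, and eight of ten stay within 0.5 kcal/mol of that; a single barrier moves no further here than a gap: 0.2 kcal/mol in the median against 0.2 kcal/mol; these numbers leave aside how near the continuum model comes to the truth.

The gap of this pair moves by 0.2 kcal/mol, which lies within the 0.5 kcal/mol that covers eight cases of ten; and the order stands: the lower barrier is the trimethylsilyl member's in the gas phase and in the conductor-like model of toluene.

How often such an estimate holds was counted on some computed cases of the class; for further cases it may hold less often.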